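`CC(C)(C)/[CH:4]=[CH:2]/[CH2:3][B:9](Cl)Cl>>CC(C)(C)[C@@H:4]([CH:2]=[CH2:3])[B:9](Cl)Cl`

`C[Si](C)(C)/[CH:4]=[CH:2]/[CH2:3][B:9](Cl)Cl>>C[Si](C)(C)[C@H:4]([CH:2]=[CH2:3])[B:9](Cl)Cl`

The pair shown is made of two reactions of a single class: from left to right as drawn, a 1,3-borotropic shift of an allylboron compound each time.

Same in both reactions: a boron atom, B9, with its two chlorines, on a three-carbon chain C3, C2, C4. On each left-hand side B9 is bonded to C3, a methylene carbon, C3 is singly bonded to C2, and C2 and C4 share the double bond. On each right-hand side B9 is bonded to C4, and C2 and C3 make a vinyl group with C3 as its methylene end. The new bond is B9-C4; B9-C3 breaks. C3-C2 rises to a double bond and C2-C4 drops to a single bond. One group is changed between the two reactions: the substituent on C4, a tert-butyl group, attached through carbon, in the tert-butyl member and a trimethylsilyl group, attached through silicon, in the trimethylsilyl member. It sits on C4 on both sides, directly on an atom whose bonds change. On the left-hand side it stands at the end of the chain opposite B9; on the right-hand side it shares C4 with B9 and the vinyl group.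

The reaction energies compared are electronic ones, from the single level B3LYP-D3(BJ)/def2-SVP; one definition serves both members: right-hand side less left-hand side, taken between the reactant and the product, each at its lowest located minimum; a difference of 1.0 kcal/mol or less is too close to call; above that, the lower reaction energy is the more negative or less positive one; the four numbers rest on the structures optimised in the gas phase.

In the gas phase the tert-butyl member shows a reaction energy of 3.4 kcal/mol, the trimethylsilyl member one of -5.6 kcal/mol; the trimethylsilyl member's reaction energy is the lower of the two, by 9.0 kcal/mol.

The tert-butyl member has a reaction energy of 3.5 kcal/mol in a conductor-like polarizable continuum model of toluene, the trimethylsilyl member one of -5.8 kcal/mol; the two differ by 9.3 kcal/mol, with the trimethylsilyl member the lower.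

Run the trimethylsilyl member's reaction forwards and the tert-butyl member's backwards, on paper: the energy of that exchange is the trimethylsilyl member's reaction energy less the tert-butyl member's.

On going from the gas phase to the conductor-like model of toluene the reaction energy of the tert-butyl member shifts by +0.1 kcal/mol, the one of the trimethylsilyl member by -0.2 kcal/mol; the difference was -9.0 kcal/mol and becomes -9.3 kcal/mol: a change of 0.3 kcal/mol.

The count for this class covers 88 pairs built from 89 reactions: a pair's difference changes by a median of 0.2 kcal/mol, against 0.2 kcal/mol for a reaction energy alone, both as sizes; in eight pairs out of ten the change is 0.4 kcal/mol or less; a lower member is named in the gas phase in 69 pairs; in the conductor-like model of toluene that member stays lower in 69, gives way in none, and the call is too close in none; that count includes this pair.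

For a pair of the class that was not counted, the difference in the gas phase is kept as the estimate in the conductor-like model of toluene, with 0.4 kcal/mol either way covering eight cases out of ten; the lower member stays the lower in 69 of 69 pairs that can be ranked; single reaction energies are shifted no more than differences in this class: 0.2 kcal/mol against 0.2 kcal/mol in the median; whether the continuum model is right in itself, these counts do not say.

In this pair the difference changes by 0.3 kcal/mol, within the rule's 0.4 kcal/mol; in the gas phase as in the conductor-like model of toluene, the lower reaction energy belongs to the trimethylsilyl member.

How often such an estimate holds was counted on some computed cases of the class; for further cases it may hold less often.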